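Which of all these numbers is really the barrier of this step?

Let us read the drawing first: `Cl[C:4]([CH:1]=[C:10]=[O:3])=[O:2].FC(F)C[CH:5]=[O:6]>>FC(F)C[C@H:5]1[O:2][C:4](Cl)=[CH:1][C:10](=[O:3])[O:6]1` In the left-hand molecule, C4 carries the chlorine and O2. C1 stands between C4 and the ketene carbon C10, and C10 carries O3. In the aldehyde, C5 carries a hydrogen, O6 and a chain that ends in a difluoromethyl group. Two bonds form, O2-C5 and C10-O6. C5-O6 drops to a single bond, and so do O2-C4 and C1-C10, while C4-C1 rises to a double bond. The product holds a six-membered ring.

The step drawn here, read from left to right, is a [4+2] cycloaddition of an alpha-oxoketene with a carbonyl compound to a 1,3-dioxin-4-one.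

From these structures the forecaster expected a low barrier. The forecaster reasoned that the aldehyde oxygen would add easily to the strongly electrophilic ketene carbon. It reasoned that the chlorine would make the ketene more electron-poor and help that attack. The forecaster thought that the difluoromethyl group would weaken the aldehyde oxygen as a nucleophile only slightly. For the reaction energy, the forecaster reasoned that two strong single bonds would replace two pi bonds, among them the reactive cumulated pi bond of the ketene. It expected the lost conjugation of the acyl chloride to reduce the gain somewhat. It expected a clearly exothermic step.

That brings us to the height of the climb. The level is ωB97M-V/def2-TZVP//B3LYP-D3(BJ)/def2-SVP in the gas phase and the energies are given in electronic energy, unless something else is named; a barrier is counted from the separated molecules. The calculation gives a 5.3 kcal/mol barrier in electronic energy above the separated molecules at ωB97M-V/def2-TZVP//B3LYP-D3(BJ)/def2-SVP in the gas phase. The blind forecast of 10.0 kcal/mol for the barrier in electronic energy above the separated molecules at ωB97M-V/def2-TZVP//B3LYP-D3(BJ)/def2-SVP in the gas phase was 4.7 kcal/mol too high.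

Keep the same saddle point and change the kind of energy, one kind at a time. Zero-point energy comes next, with a 7.4 kcal/mol barrier in electronic energy with zero-point energy above the separated molecules at ωB97M-V/def2-TZVP//B3LYP-D3(BJ)/def2-SVP in the gas phase. Enthalpy then gives a 6.6 kcal/mol barrier in enthalpy above the separated molecules at ωB97M-V/def2-TZVP//B3LYP-D3(BJ)/def2-SVP in the gas phase. Free energy brings a 20.9 kcal/mol barrier in free energy (harmonic, 1 atm) above the separated molecules at ωB97M-V/def2-TZVP//B3LYP-D3(BJ)/def2-SVP in the gas phase. Treating the low modes after Grimme yields a 21.6 kcal/mol barrier in free energy (low modes after Grimme, 1 atm) above the separated molecules at ωB97M-V/def2-TZVP//B3LYP-D3(BJ)/def2-SVP in the gas phase.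

The standard state of a dissolved species is the fixed reference concentration at which its free energy is quoted, the molar scale in place of a fixed pressure. On that footing the step has a 19.0 kcal/mol barrier in free energy (harmonic, 1 M) above the separated molecules at ωB97M-V/def2-TZVP//B3LYP-D3(BJ)/def2-SVP in the gas phase. The low modes after Grimme bring a 19.7 kcal/mol barrier in free energy (low modes after Grimme, 1 M) above the separated molecules at ωB97M-V/def2-TZVP//B3LYP-D3(BJ)/def2-SVP in the gas phase.

Now ask where the count begins. The two partners also form a complex, the minimum at the reactant end of the path. From that complex the calculation has a 10.9 kcal/mol barrier in electronic energy above the complex of the two partners at ωB97M-V/def2-TZVP//B3LYP-D3(BJ)/def2-SVP in the gas phase. The free-energy count from there stands at a 15.6 kcal/mol barrier in free energy (harmonic, 1 M) above the complex of the two partners at ωB97M-V/def2-TZVP//B3LYP-D3(BJ)/def2-SVP in the gas phase. Counted from the complex of the two partners the barrier in electronic energy at B3LYP-D3(BJ)/def2-SVP in the gas phase is 7.4 kcal/mol higher than counted from the separated molecules. One caution: in a basis of this size each partner borrows the other's basis functions once the two are close, which lowers the complex and the transition state by a few kcal/mol against the separated molecules (basis-set superposition).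

Last, see where the step leads. The path shows a reaction energy of -13.7 kcal/mol in electronic energy between the minima at the two ends of the path at B3LYP-D3(BJ)/def2-SVP in the gas phase. The same path shows a reaction energy of -15.4 kcal/mol in electronic energy between the minima at the two ends of the path at ωB97M-V/def2-TZVP//B3LYP-D3(BJ)/def2-SVP in the gas phase. The molecules show a reaction energy of -23.6 kcal/mol in electronic energy between the separate, relaxed molecules of the two sides at ωB97M-V/def2-TZVP//B3LYP-D3(BJ)/def2-SVP in the gas phase. The blind forecast of -27.0 kcal/mol for the reaction energy in electronic energy between the separate, relaxed molecules of the two sides at ωB97M-V/def2-TZVP//B3LYP-D3(BJ)/def2-SVP in the gas phase was 3.4 kcal/mol too low.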